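`O=[C:3]=[CH:4]Br.Fc1ccc([CH:6]=[O:7])cc1`

Start with the bonds to be made and broken, and find the atoms C3, C4, C6 and O7 in the drawing: `O=[C:3]=[CH:4]Br.Fc1ccc([CH:6]=[O:7])cc1>>O=[C:3]1[C@@H:4](Br)[C@@H:6](c2ccc(F)cc2)[O:7]1`. As drawn, from left to right, this step is a [2+2] cycloaddition of a ketene with a carbonyl compound to a beta-lactone. What do you have on the left? `O=[C:3]=[CH:4]Br` is bromoketene, and C3-C4 is its carbon-carbon double bond. `[O:7]=[CH:6]c1ccc(F)cc1` is para-fluorobenzaldehyde, and C6-O7 is its carbonyl double bond. On the right stands `O=[C:3]1[O:7][C@H:6](c2ccc(F)cc2)[C@@H:4]1Br`, and you count one molecule there against two on the left. Which bonds are new? C4-C6 forms, joining the bromine-bearing carbon of the ketene to the aldehyde carbon. C3-O7 forms as well, joining the central carbon of the ketene to the aldehyde oxygen. And what is gone? No bond in the drawing breaks outright. C3-C4 drops to a single bond, and C6-O7 drops to a single bond. The ring of the product has four members, three carbons and one oxygen. What sits at the reacting atoms? C4 carries a bromine and a hydrogen, and C6 carries the para-fluorophenyl group and a hydrogen. Both of these carbons are stereocentres in the product as drawn, each with its configuration specified. For both reaction energies the reactant side's energy is taken off the product side's: a difference between the separate, relaxed molecules of the two sides; the class is one in which two molecules become one; energies, geometries and harmonic frequencies alike come from B3LYP-D3(BJ)/def2-SVP, gas phase. This step's reaction energy is -30.5 kcal/mol in electronic energy and -26.4 kcal/mol with zero-point energy: a correction of +4.1 kcal/mol. Every vibration keeps some energy even at absolute zero, its zero-point energy; one molecule made from two has more vibrations than the two had together. Whatever the class, over 22,029 computed steps in which two molecules become one, the largest with 28 non-hydrogen atoms, the median of the corrections is +4.5 kcal/mol and four in five fall between +3.4 kcal/mol and +5.6 kcal/mol; a step of an unknown class can go by this: add 4.5 kcal/mol to its electronic reaction energy, give or take 1.1 kcal/mol. That margin comes from the classes counted, most of them cycloadditions, and holds less often outside them. The 383 steps counted for this class have their median correction at +4.8 kcal/mol, and four in five of the corrections lie between +4.2 kcal/mol and +5.2 kcal/mol; this step's own correction lies under that range. On a further step of the class the estimate of the reaction energy with zero-point energy is its electronic reaction energy plus 4.8 kcal/mol, give or take 0.6 kcal/mol, that range's farthest reach from its median; a margin here is on the correction alone, not on the reaction energy's own accuracy. Worked on this step, the rule by the count of molecules gives -26.0 kcal/mol; computed: -26.4 kcal/mol; 0.4 kcal/mol apart, inside the count's margin of 1.1 kcal/mol. With the class known, -30.5 kcal/mol plus 4.8 kcal/mol comes to -25.7 kcal/mol, which leaves 0.7 kcal/mol to the computed -26.4 kcal/mol, outside the class's margin of 0.6 kcal/mol; the nearer estimate is the coarser one.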